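`CC(=O)N(C)[C:5]1=[CH:9][CH2:1][O:6][S@:2](=O)[CH2:4]1`

The sulfur of this ring carries an oxygen of its own, and the ring carbon C5 carries an amide nitrogen that also bears a methyl group and an acetyl group: `CC(=O)N(C)[C:5]1=[CH:9][CH2:1][O:6][S@:2](=O)[CH2:4]1>>CC(=O)N(C)[C:5]([CH:9]=[CH2:1])=[CH2:4].O=[S:2]=[O:6]`. The step drawn here, read from left to right, is a retro-hetero-Diels-Alder loss of sulfur dioxide from a sultine to a diene.

The sultine is a six-membered ring, and going round it from C5 the atoms are C9, C1, O6, S2 and C4. C5 and C9 share the one carbon-carbon double bond of the ring. C9 carries a single hydrogen, while C1 and C4 are methylene carbons with two hydrogens each. C1 is bonded to the ring oxygen O6, and C4 is bonded to the sulfur S2. S2 is bonded to O6 and to C4, and it holds its second oxygen outside the ring by a double bond; the sulfur is drawn with a defined configuration. The amide nitrogen bears no hydrogen: its three bonds go to C5, the methyl carbon and the carbonyl carbon of the acetyl group. The amide group stands outside the ring, and none of its own bonds changes in this step.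

Two ring bonds break, C4-S2 and C1-O6, and the ring opens on both sides of the sulfur-oxygen unit. C5-C9 drops to a single bond. C4-C5 rises to a double bond, C9-C1 rises to a double bond, and O6-S2 rises to a double bond. Two molecules come out of the one. The diene `[CH2:1]=[CH:9][C:5](=[CH2:4])N(C)C(C)=O` has methylene ends at C4 and C1, and C5 bears the amide nitrogen. In `O=[S:2]=[O:6]`, S2 bears O6 and the other oxygen, and the sulfur has lost its defined configuration.

The geometries come from B3LYP-D3(BJ)/def2-SVP; the barriers, electronic energies in the gas phase, count from the reactant at its lowest located minimum. This step's numbers are for its exo transition state. This step's barrier is 19.0 kcal/mol at B3LYP-D3(BJ)/def2-SVP and 23.5 kcal/mol at ωB97M-V/def2-TZVP: it moves by +4.5 kcal/mol. Eight of ten of the 82 steps of its class computed alike show a move between +3.5 kcal/mol and +8.0 kcal/mol, with a median of +5.3 kcal/mol: this step lies inside that span. Add the class's median to a barrier at B3LYP-D3(BJ)/def2-SVP: in eight of ten or more of these steps the sum lay within 2.7 kcal/mol of the barrier at ωB97M-V/def2-TZVP; on a next step of the class allow for as much. This step's own sum, 24.3 kcal/mol, misses its barrier at ωB97M-V/def2-TZVP by 0.8 kcal/mol: within the allowance; with nothing added the two barriers lie 4.5 kcal/mol apart; this step is one of the 82 steps counted.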